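Look at the two molecules as drawn before anything else. The first partner is `[H]/[N:2]=[CH:9]\C`: N2 carries one hydrogen, C9 carries one hydrogen and a methyl group, and the two atoms are joined by a double bond. The second is `C[C:5](=[C:8]=N)[CH2:1]C`. Here C8 sits in the middle of a cumulated unit, doubly bonded to a terminal nitrogen on one side and to C5 on the other. C5 bears a methyl group and is joined to C1, and C1 bears a methyl group and the hydrogen H1. The product is `[H]/N=[C:8](/[C:5](C)=[CH:1]\C)[CH:9](C)[NH2:2]`.

Which bonds must change? C9-C8 forms and N2-H1 forms, while C1-H1 breaks. As drawn, C8-C5 drops to a single bond, C5-C1 rises to a double bond, and C9-N2 drops to a single bond. Count the reacting atoms round the loop, H1 included, and you find a ring of six at the transition state.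

What would you expect from the structures alone? The forecaster reasoned that C8 and C9 are both electron-poor carbons, so a bond between them should not open the event. It thought the shift of H1 toward N2 would make the two carbons complementary. It therefore expected C1-H1 to loosen before N2-H1 grows, and the carbon-carbon closure to come afterward. The forecaster pictured a path in two stages, a hydrogen transfer and then a carbon-carbon contact. It reasoned that the transition state would sit at the hydrogen transfer, so its place should be central. For the height, the forecaster argued that breaking a carbon-hydrogen bond next to the cumulated unit would be costly, and that the methyl groups would trim the cost somewhat.

Now walk the path. Two conventions come along: by bond order is meant the Wiberg bond order in the IAO basis, by charge the IAO charge; and unless something else is named, an energy here is an electronic energy at B3LYP-D3(BJ)/def2-SVP in the gas phase, and a barrier is counted from the complex of the two partners.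

Where do the three atoms pairs stand at the reactant end? In the calculation, at 2% of the stretch of the path in which the bonds change the electronic energy at B3LYP-D3(BJ)/def2-SVP in the gas phase is 10.7 kcal/mol above the complex of the two partners, with C9-C8 at 2.69 Å (bond order 0.04), N2-H1 at 1.91 Å (0.06), C1-H1 at 1.11 Å (0.86). Keep your eye on H1, between C1 and N2, and on the gap between the two carbons.

How high is the top? The path passes over a barrier of 30.7 kcal/mol in electronic energy above the complex of the two partners at B3LYP-D3(BJ)/def2-SVP in the gas phase. A single-point energy on the same geometries yields a barrier of 39.3 kcal/mol in electronic energy above the complex of the two partners at ωB97M-V/def2-TZVP//B3LYP-D3(BJ)/def2-SVP in the gas phase. On the height, the blind forecast of 30.0 kcal/mol for the barrier in electronic energy above the complex of the two partners at B3LYP-D3(BJ)/def2-SVP in the gas phase lies 0.7 kcal/mol under the calculated value and counts as a hit.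

Where is that top along the way? The transition state lies at 41% of the stretch of the path in which the bonds change. Regarding its position, the blind forecast that the transition state would be central holds: judged by how far the bond changes have come, the transition state is central.

Which partner now owns H1, and how close are the carbons, on the product side of the summit? Look again at the same three pairs: at 74% of the stretch of the path in which the bonds change the electronic energy at B3LYP-D3(BJ)/def2-SVP in the gas phase is 11.3 kcal/mol above the complex of the two partners, with C9-C8 at 2.01 Å (bond order 0.67), N2-H1 at 1.03 Å (0.86), C1-H1 at 1.98 Å (0.05).

Do the two bonds to hydrogen sort themselves into a sequence? The blind forecast that C1-H1 would change before N2-H1 along the path stays open: the calculation does not settle it. And the outline of the whole path: the forecast that the path would run in two stages does not hold: the path has a single stage.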